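Which groups sit at the reacting atoms of `[CH2:2]=[O+:4][O-:1].CC(=O)N(C)[C:3](C)=[CH2:9]>>CC(=O)N(C)[C@:3]1(C)[CH2:2][O:4][O:1][CH2:9]1`?

The step drawn here, read from left to right, is a 1,3-dipolar cycloaddition of a carbonyl oxide to an alkene.

The carbonyl oxide `[CH2:2]=[O+:4][O-:1]` is a chain of three heavy atoms. C2 is a methylene carbon with a double bond to O4, O4 carries the positive formal charge, and the terminal oxygen O1 carries the negative one. The alkene `[CH2:9]=[C:3](C)N(C)C(C)=O` has a methylene end, C9, joined by its double bond to C3. C3 bears a methyl group and a nitrogen, and that nitrogen carries a methyl group of its own and an acetyl group.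

Which bonds are new on the product side? There are two: C2-C3 joins the methylene carbon of the carbonyl oxide to the substituted alkene carbon, and O1-C9 joins the terminal oxygen to the methylene end of the alkene.

What is gone? C2-O4 drops to a single bond, C3-C9 drops to a single bond, and the formal charges on O4 and O1 are lost.

What molecule stands on the right? The product `CC(=O)N(C)[C:3]1(C)[CH2:2][O:4][O:1][CH2:9]1` is one neutral molecule, a saturated five-membered ring with the atoms C3, C2, O4, O1 and C9 in that order.

The geometries come from B3LYP-D3(BJ)/def2-SVP and stay the same at both levels; all energies are electronic energies in the gas phase; reaction energies are differences between the separate, relaxed molecules of the two sides.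

The reaction energy of this step is -62.4 kcal/mol at B3LYP-D3(BJ)/def2-SVP, -66.7 kcal/mol at ωB97M-V/def2-TZVP; the shift is -4.3 kcal/mol.

Among the 241 steps counted for this class, the same change of level shifts the reaction energy by -4.2 kcal/mol in the median, by -5.1 kcal/mol to -3.0 kcal/mol in eight of ten; this step is among those counted and lies inside that span.

For a further step in this class, its reaction energy at B3LYP-D3(BJ)/def2-SVP less 4.2 kcal/mol stands for the one at ωB97M-V/def2-TZVP, with a margin of 1.2 kcal/mol, that span's farthest reach from its median; such a margin covers the move from one level to the other and says nothing of the error left at the second.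

Applied to this step, the rule turns -62.4 kcal/mol into -66.6 kcal/mol (less 4.2 kcal/mol); the calculation at ωB97M-V/def2-TZVP has -66.7 kcal/mol; 0.1 kcal/mol apart, inside the margin.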